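`CN(C)C(=O)[CH:9]=[N+:7]=[N-:8].C1CC1[C:4]#[CH:6]>>CN(C)C(=O)[C@H:9]1[N:7]=[N:8][C:4](C2CC2)=[CH:6]1`

`CN(C)C(=O)[CH:9]=[N+:7]=[N-:8].C[C:4]#[CH:6]>>CN(C)C(=O)[C@H:9]1[N:7]=[N:8][C:4](C)=[CH:6]1`

Read from left to right, both reactions drawn here are of one class: each is a 1,3-dipolar cycloaddition of a diazo compound to an alkyne.

The single change between the two structures lies on C4 of the alkyne: the cyclopropyl member carries a cyclopropyl group there, the methyl member a methyl group. The other partner is the same diazo compound in both. Its C9 bears one hydrogen and a dimethylamide group, attached through the carbonyl carbon, and is joined to the chain of N7 and N8, with a formal positive charge on N7 and a formal negative charge on N8. Each alkyne is terminal: C6 carries a hydrogen, and C4 carries the varied group. In both members two bonds form, C9-C6 and N8-C4, and no bond breaks as drawn. C9-N7 drops to a single bond, and C6-C4, a triple bond in the alkyne, is a double bond in the product. The varied group thus sits directly on a reacting atom: C4 gains its bond to N8. Each product is a neutral five-membered ring of C9, N7, N8, C4 and C6, in which a double bond joins N7 and N8 and C9 keeps its hydrogen and its dimethylamide group.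

The barriers are given in electronic energy, in the gas phase; the zero of both barriers is the separated molecules; no structure is optimised anew for either level: the geometries are those of B3LYP-D3(BJ)/def2-SVP; two barriers that lie 1.0 kcal/mol or less apart count as too close to call.

The cyclopropyl member comes to a barrier of 22.4 kcal/mol at M06-2X/def2-TZVP, the methyl member to one of 23.5 kcal/mol; the gap is 1.1 kcal/mol, and the lower barrier is the cyclopropyl member's.

For the cyclopropyl member the barrier at ωB97M-V/def2-TZVP is 20.7 kcal/mol, for the methyl member it is 21.8 kcal/mol; between the two lies a gap of 1.1 kcal/mol, the cyclopropyl member being the lower.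

From M06-2X/def2-TZVP to ωB97M-V/def2-TZVP the cyclopropyl member's barrier moves by -1.7 kcal/mol and the methyl member's by -1.7 kcal/mol: taken as the methyl member's barrier less the cyclopropyl member's, the gap is +1.1 kcal/mol before the change and after, the same to the tenth.

Across 412 counted pairs of 386 reactions in this class, the sizes of the moves have these medians: 1.7 kcal/mol for a barrier, 0.2 kcal/mol for a gap; for eight of ten gaps the move is 0.5 kcal/mol or less; the order that is called at M06-2X/def2-TZVP, in 314 pairs, stands at ωB97M-V/def2-TZVP in 297, is turned round in none and is too close to call in 17; this pair is among those counted.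

Where a further pair of the class comes in, the gap at M06-2X/def2-TZVP stands for the gap at ωB97M-V/def2-TZVP, give or take 0.5 kcal/mol in eight cases of ten; a single barrier is another matter: its median move, 1.7 kcal/mol, is at least twice the gap's, 0.2 kcal/mol; the 0.5 kcal/mol comes from the spread of the gaps' moves and says nothing of the error of either level.

Here the gap moves by 0.0 kcal/mol, which is within the allowance of 0.5 kcal/mol; the order of the two holds, with the cyclopropyl member the lower at M06-2X/def2-TZVP as at ωB97M-V/def2-TZVP.

How often such an estimate holds was counted on some computed cases of the class; for further cases it may hold less often.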